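How high is the barrier of the step `C=CC[N+:9](=[CH2:8])[O-:5].CN(C)[CH:1]=[CH2:2]>>C=CC[N:9]1[CH2:8][CH2:2][C@H:1](N(C)C)[O:5]1`, and how far does that number differ from one level of theory to another?

Two bonds have to form, C8-C2 and O5-C1. As drawn, none breaks outright, but C8-N9 drops to a single bond, and C2-C1 drops to a single bond as well. C1 carries the dimethylamino group, C8 is the methylene end on N9, and O5 also stands on N9. As drawn, from left to right, this step is a 1,3-dipolar cycloaddition of a nitrone to an alkene. At the saddle point the reacting atoms form a ring of five atoms, and the shape is exo.

The saddle point and the minima on both sides were optimised at B3LYP-D3(BJ)/def2-SVP, in the gas phase; that is the geometry's own level. Every other level in this answer is a single point on those same geometries. Two things are open: what each other level does to the barrier, and what the barrier then is. Unless something else is named, barriers are counted from the separated molecules and given in electronic energy, in the gas phase, at B3LYP-D3(BJ)/def2-SVP.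

Begin at the geometry's own level: what is the dispersion term worth there? At B3LYP-D3(BJ)/def2-SVP, in electronic energy, the D3(BJ) dispersion term lowers the barrier, counted from the separated molecules, by 7.4 kcal/mol. What does a change of basis set do, with the dispersion term kept? With B3LYP-D3(BJ)/def2-SVP as the reference, B3LYP-D3(BJ)/6-31G(d)//B3LYP-D3(BJ)/def2-SVP moves the barrier, counted from the separated molecules, by no more than 0.9 kcal/mol, in electronic energy in the gas phase: the two values count as about the same. And with that same basis set and the dispersion term dropped? With B3LYP-D3(BJ)/def2-SVP as the reference, B3LYP/6-31G(d)//B3LYP-D3(BJ)/def2-SVP gives a barrier, counted from the separated molecules, that is 6.5 kcal/mol higher, in electronic energy in the gas phase. What remains is PBE0-D3(BJ)/def2-TZVP, with another functional and another basis set: what does it do to the number? With B3LYP-D3(BJ)/def2-SVP as the reference, PBE0-D3(BJ)/def2-TZVP//B3LYP-D3(BJ)/def2-SVP gives a barrier, counted from the separated molecules, that is 2.5 kcal/mol higher, in electronic energy in the gas phase.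

Now the barriers themselves, in the same order of levels. As the reference, the calculation gives a 4.7 kcal/mol barrier at B3LYP-D3(BJ)/def2-SVP in the gas phase, in electronic energy, above the separated molecules. Next comes a 12.1 kcal/mol barrier at B3LYP/def2-SVP//B3LYP-D3(BJ)/def2-SVP in the gas phase, in electronic energy, above the separated molecules. Then stands a 3.8 kcal/mol barrier at B3LYP-D3(BJ)/6-31G(d)//B3LYP-D3(BJ)/def2-SVP in the gas phase, in electronic energy, above the separated molecules. The single points continue with an 11.2 kcal/mol barrier at B3LYP/6-31G(d)//B3LYP-D3(BJ)/def2-SVP in the gas phase, in electronic energy, above the separated molecules. The series closes with a 7.2 kcal/mol barrier at PBE0-D3(BJ)/def2-TZVP//B3LYP-D3(BJ)/def2-SVP in the gas phase, in electronic energy, above the separated molecules.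

What separates the two sides of the step, once the ring is closed? The minima give a -30.5 kcal/mol reaction energy at B3LYP-D3(BJ)/def2-SVP in the gas phase, in electronic energy, between the separate, relaxed molecules of the two sides. Beside it stands a -23.8 kcal/mol reaction energy at B3LYP/def2-SVP//B3LYP-D3(BJ)/def2-SVP in the gas phase, in electronic energy, between the separate, relaxed molecules of the two sides. The next single point yields a -34.1 kcal/mol reaction energy at B3LYP-D3(BJ)/6-31G(d)//B3LYP-D3(BJ)/def2-SVP in the gas phase, in electronic energy, between the separate, relaxed molecules of the two sides. Then comes a -27.4 kcal/mol reaction energy at B3LYP/6-31G(d)//B3LYP-D3(BJ)/def2-SVP in the gas phase, in electronic energy, between the separate, relaxed molecules of the two sides. The series ends with a -33.0 kcal/mol reaction energy at PBE0-D3(BJ)/def2-TZVP//B3LYP-D3(BJ)/def2-SVP in the gas phase, in electronic energy, between the separate, relaxed molecules of the two sides.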